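The step for these notes: `F[C:3][F:1].CC[C:6]#[C:7]C(=O)C(F)(F)F>>CC[C:6]1=[C:7](C(=O)C(F)(F)F)[C@:3]1(F)[F:1]`. C3 carries two fluorines, F1 and an unlabelled one, and has only those two bonds as drawn. C6 carries an ethyl group through its methylene end. C7 carries a ketone carbonyl carbon, and that carbon also holds a trifluoromethyl group. The step drawn here, read from left to right, is an addition of a singlet carbene to an alkyne (a cyclopropene forms).

The left side has two molecules: difluorocarbene, and an alkyne that is also a trifluoromethyl ketone, with its triple bond between C6 and C7. The right side has one molecule, built on a three-membered ring of C3, C6 and C7. New on the product side are C3-C6 and C3-C7, both to the carbene carbon. No bond is drawn as gone. C6-C7 is a triple bond on the left and a double bond on the right, and it is one edge of the ring. In the product, C3 has four bonds, two of them to fluorine, and holds no hydrogen. The ethyl group is on one alkene carbon of the ring and the ketone carbonyl on the other.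

The energies are electronic, in the gas phase; the geometries come from B3LYP-D3(BJ)/def2-SVP and stay the same at both levels; a reaction energy is the difference between the separate, relaxed molecules of the two sides. From B3LYP/def2-SVP to B3LYP-D3(BJ)/def2-SVP this step's reaction energy goes from -50.7 kcal/mol to -54.8 kcal/mol; the shift is -4.1 kcal/mol. Among the 239 steps counted for this class, the median shift is -4.7 kcal/mol, with eight of ten between -7.8 kcal/mol and -3.3 kcal/mol; this step, one of those counted, lies inside that span. For a further step in this class, take 4.7 kcal/mol off the value at B3LYP/def2-SVP, and the result estimates that step's reaction energy at B3LYP-D3(BJ)/def2-SVP; 3.1 kcal/mol is the margin, as far as that span reaches from the median; such a margin covers the move from one level to the other and says nothing of the error left at the second. On this step: -50.7 kcal/mol less 4.7 kcal/mol gives -55.4 kcal/mol, against -54.8 kcal/mol at B3LYP-D3(BJ)/def2-SVP, 0.6 kcal/mol away, inside the margin. This step's reaction energy is better taken from ωB97M-V/def2-TZVP, which on the same geometries gives -48.7 kcal/mol.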